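What does the transition state of `[Cl:1][C:5][Cl:6].CC[C:9]#[CH:2]>>CC[C:9]1=[CH:2][C@:5]1([Cl:1])[Cl:6]` look like, and how high is its barrier?

The forecaster's first thought on seeing the structures was that the divalent carbon C5 would attack the filled triple bond through its empty orbital. It reasoned that the two chlorines would make that carbon less reactive, so a genuine barrier should remain. The forecaster argued that two molecules joining into one would pay an entropy cost on top of that. The approach should be lopsided. The ethyl group on C9 should shield that end and push electron density toward it, and the electrophilic carbon should lean toward the open terminal carbon C2. The forecaster concluded that C5-C2 would be the shorter forming bond at the transition state, and that C5-C9 would be the longer one. The forecaster expected an early transition state, since the step should release a lot of energy and the alkyne should still be close to a triple bond.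

Those are the expectations, so now let us read the step as drawn. As drawn, from left to right, this step is an addition of a singlet carbene to an alkyne (a cyclopropene forms). Partner A is `[Cl:1][C:5][Cl:6]`, which bears Cl1, C5 and Cl6, and partner B is `[CH:2]#[C:9]CC`, which bears C2 and C9. Two bonds must form, C5-C2 and C5-C9. The product as drawn holds a three-membered ring. Both chlorines stay on C5, and the ethyl group stays on C9.

You asked about the transition state, so take that first. The calculation locates it as a saddle point with a single imaginary frequency of 283i cm-1, and the path runs in one stage. Take the bond from C5 to the terminal carbon. The optimised structure has C5-C2 measuring 2.55 Å at the transition state. The forecast of 2.25 Å for C5-C2 was 0.30 Å too short. The bond to the ethyl-bearing carbon is the other one to check. Here the structure has C5-C9 measuring 2.13 Å. The forecast of 2.55 Å for C5-C9 was 0.42 Å too long. C5-C2 at the transition state, 2.55 Å, is longer than C5-C9, 2.13 Å. For scale, the ring of the product has C5-C2 measuring 1.46 Å at the product end of the path and C5-C9 measuring 1.46 Å.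

Now for the bonds themselves: charges are IAO charges and bond orders are Wiberg bond orders in the IAO basis, at B3LYP-D3(BJ)/def2-SVP. In the saddle-point structure the calculation finds a bond order of 0.29 for C5-C2 at the transition state and a bond order of 0.30 for C5-C9. The old triple bond C2-C9 retains a bond order of 2.55 for C2-C9. The two bonds to chlorine come in at a bond order of 1.18 for Cl1-C5 and a bond order of 1.18 for C5-Cl6. On average the two forming bonds stand at 26% of their change in bond order. On the position of the saddle along the path, the blind forecast that the transition state would be early holds: the transition state is early. As for the two forming bonds relative to each other, at the transition state, C5-C9 and C5-C2 are about equally far along, with a synchronicity of 0.96 at the transition state.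

How does charge move between the partners? Partner B has given up 0.17 e of charge at the transition state, and partner A has taken up 0.17 e of charge at the transition state. The frontier orbitals involved are the HOMO of partner B at -7.3 eV at B3LYP-D3(BJ)/def2-SVP and the LUMO of partner A at -3.4 eV at B3LYP-D3(BJ)/def2-SVP. The gap from the HOMO of partner A to the LUMO of partner B at B3LYP-D3(BJ)/def2-SVP, 8.1 eV, is larger than the gap from the HOMO of partner B to the LUMO of partner A at B3LYP-D3(BJ)/def2-SVP, 3.9 eV.

Energies remain, and one convention comes ahead of them. What follows is free energy (low modes after Grimme, 1 M) at ωB97M-V/def2-TZVP on geometries from B3LYP-D3(BJ)/def2-SVP in the gas phase wherever nothing else is named, with each barrier counted from the separated molecules. Shaping the partners for the encounter has its own price. The electronic distortion energy of partner A at B3LYP-D3(BJ)/def2-SVP in the gas phase, 0.5 kcal/mol, is smaller than that of partner B, 3.0 kcal/mol. The contact between them is worth an electronic interaction energy of -5.3 kcal/mol between the two distorted partners at the transition state at B3LYP-D3(BJ)/def2-SVP in the gas phase. Over the whole step the calculation gives a -53.0 kcal/mol reaction energy in free energy (low modes after Grimme, 1 M) between the separate, relaxed molecules of the two sides at ωB97M-V/def2-TZVP//B3LYP-D3(BJ)/def2-SVP in the gas phase. The climb you asked about comes out as a 13.5 kcal/mol barrier in free energy (low modes after Grimme, 1 M) above the separated molecules at ωB97M-V/def2-TZVP//B3LYP-D3(BJ)/def2-SVP in the gas phase. The blind forecast of 16.0 kcal/mol for the barrier in free energy (low modes after Grimme, 1 M) above the separated molecules at ωB97M-V/def2-TZVP//B3LYP-D3(BJ)/def2-SVP in the gas phase was 2.5 kcal/mol too high.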